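The problem as set: `O=C(O)O[C:7](O)=[O:9].C=[CH2:4]>>C=[CH:4][C:7](O)(OC(=O)O)[OH:9]` brings together `O=C(O)OC(=O)O` and `C=C` to give one molecule, `C=CC(O)(O)OC(=O)O`. How high is the barrier, and what kind of transition state does the step have?

The RGD1 data set gives the saddle point and the energies: electronic energies at B3LYP-D3/TZVP in the gas phase, each side as the set optimised it, each molecule on its own. Ours, on the set's geometries, are the bond orders (Wiberg, IAO basis) and the IAO charges, at B3LYP-D3(BJ)/def2-SVP. The set assigned the saddle point to this reaction with a trained classifier, and it reports no path followed from it at a DFT level.

The solution begins with the drawn structures. In the reactants H4 sits on the vinylic carbon C4, and C7 carries a double bond to O9. In the product C4 is bonded to C7 and the former H4 sits on O9. Two bonds must form, C7-C4 and O9-H4, and one, C4-H4, breaks. The four atoms C4, H4, O9 and C7 make up a ring of four at the saddle point.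

The forecaster reasoned that a vinylic hydrogen sits in one of the strongest bonds of its kind. It reasoned that no wider ring is open to the hydrogen, so that a tight four-membered arrangement would have to be paid for. The forecaster thought that the two oxygen substituents on C7 stabilise the carbonyl group, and that this stabilisation would be given up. It expected the partner alkene to offer no polar help, so the barrier should be very high. At the saddle point the forecaster pictured the bond to hydrogen as stretched and expected the new carbon-carbon bond to be long and only partly made.

For the climb the calculation gives a 71.9 kcal/mol barrier above the separate reactants. On this height: the blind forecast of 74.0 kcal/mol for the barrier came out 2.1 kcal/mol too high. Between the two sides the calculation gives a -4.5 kcal/mol reaction energy. The way back shows a reverse barrier of 76.4 kcal/mol above the product.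

The geometry of the ring comes next, and the calculation gives 1.92 Å for C7-C4 and 1.34 Å for O9-H4 and 1.34 Å for C4-H4 at the transition state. On the carbon-carbon distance: the forecast of 2.10 Å for C7-C4 came out 0.18 Å too long. On the bond to hydrogen: the forecast of 1.42 Å for C4-H4 came out 0.08 Å too long, which counts as a hit.

How far have the bonds changed at the saddle point? By the bond orders, the three forming and breaking bonds have made 47% of their change in bond order on average, and this is a central transition state. On the hydrogen's two bonds: at the transition state, O9-H4 is less advanced than C4-H4.

Answer: a barrier of 71.9 kcal/mol above the separate reactants at B3LYP-D3/TZVP; a central transition state.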